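`FC(F)/[CH:4]=[CH:7]/[CH2:2][SiH3:9]>>FC(F)[C@@H:4]([CH:7]=[CH2:2])[SiH3:9]`

`FC(F)(F)c1ccc(/[CH:4]=[CH:7]/[CH2:2][SiH3:9])cc1>>FC(F)(F)c1ccc([C@@H:4]([CH:7]=[CH2:2])[SiH3:9])cc1`

One class holds both reactions shown: taken from left to right as drawn, either one is a 1,3-silyl shift of an allylsilane.

Each reaction has one molecule on the left-hand side and one on the right-hand side, and both sides hold the same atoms. In the difluoromethyl member and in the 4-(trifluoromethyl)phenyl member alike, the left-hand side is a chain of three carbons, C2, C7 and C4, with the silyl group on the methylene carbon C2. The right-hand side is its isomer, in which C2 is the methylene end of a vinyl group on C4, and C4 is a stereocentre as drawn. Si9-C4 forms and Si9-C2 breaks. C2-C7 rises to a double bond and C7-C4 drops to a single bond.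

The one group that is changed is the group on C4: a difluoromethyl group in the difluoromethyl member, a 4-(trifluoromethyl)phenyl group in the 4-(trifluoromethyl)phenyl member. On each side it is bonded directly to C4, an atom whose bonds change: on the left-hand side to a carbon of the double bond, on the right-hand side to the carbon that bears the silyl group. In the 4-(trifluoromethyl)phenyl member, the trifluoromethyl part stands further off, on the ring carbon opposite the point of attachment.

Reaction energies are ranked with their signs, the more negative being the lower, and not ranked at 1.0 kcal/mol or less apart; right-hand side less left-hand side, taken between the reactant and the product, each at its lowest located minimum: that is either member's reaction energy; the four reaction energies are electronic energies, computed at B3LYP-D3(BJ)/def2-SVP; in the solvent model no structure is relaxed again: reactants and products stand as optimised in the gas phase. The difluoromethyl member's reaction energy in the gas phase amounts to 0.9 kcal/mol, the 4-(trifluoromethyl)phenyl member's to 6.5 kcal/mol; the difference comes to 5.6 kcal/mol, and the lower value belongs to the difluoromethyl member. Taken in a conductor-like polarizable continuum model of toluene, the reaction energy is 1.4 kcal/mol in the difluoromethyl member's case and 6.5 kcal/mol in the 4-(trifluoromethyl)phenyl member's: a difference of 5.1 kcal/mol, and the difluoromethyl member lies lower. The difference, the 4-(trifluoromethyl)phenyl member's reaction energy less the difluoromethyl member's, is what a formal exchange would cost or give: the 4-(trifluoromethyl)phenyl member's reaction forwards together with the difluoromethyl member's backwards. From the gas phase to the conductor-like model of toluene, +0.5 kcal/mol is the shift of the difluoromethyl member's reaction energy and 0.0 kcal/mol that of the 4-(trifluoromethyl)phenyl member's; the difference reads +5.6 kcal/mol in the gas phase and +5.1 kcal/mol in the conductor-like model of toluene and so changes by 0.5 kcal/mol. For this class the count runs over 241 pairs, which draw on 183 reactions: the median sizes are 0.1 kcal/mol for the shift of a reaction energy and 0.1 kcal/mol for the change of a difference; in eight pairs out of ten the change stays at 0.3 kcal/mol or less; a lower member is named in the gas phase in 133 pairs; in the conductor-like model of toluene that member stays lower in 127, gives way in none, and the call is too close in 6; this pair was itself counted. Looking ahead to the next pair of this class, the difference in the gas phase serves as the estimate in the conductor-like model of toluene, to within 0.3 kcal/mol eight times out of ten; of the 133 ranked pairs the ranking survives in 127; in this class one reaction energy alone shifts no more than a difference changes: 0.1 kcal/mol against 0.1 kcal/mol in the median; the counts compare one setting with the other and give no verdict on the continuum model. The rule, applied to this pair, misses by 0.5 kcal/mol, outside the 0.3 kcal/mol allowed; and the difluoromethyl member keeps the lower reaction energy from the gas phase to the conductor-like model of toluene.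

How often such an estimate holds was counted on some computed cases of the class; for further cases it may hold less often.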